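`[H]/N=C/[C:8]1([OH:3])C[CH2:7]1.[N:9]#[N:2]`

Student: What does it do to the barrier when the group on C8 of this cyclopropanol is changed from iminomethyl to hydroxy?

Tutor: Begin with the drawn structures. The iminomethyl (trans) member starts from `[H]/N=C/C1(O)CC1` and dinitrogen, and its reaction is `[H]/N=C/[C:8]1([OH:3])C[CH2:7]1.[N:9]#[N:2]>>[H]/N=C/[C:8](C[CH2:7]/[N:9]=[N:2]\[H])=[O:3]`. The hydroxy member starts from `OC1(O)CC1` and runs as `O[C:8]1([OH:3])C[CH2:7]1.[N:9]#[N:2]>>O[C:8](C[CH2:7]/[N:9]=[N:2]\[H])=[O:3]`. In both, C8 is a ring carbon of a three-membered ring and bears O3 with its hydrogen H3. The bond O3-H3 breaks and N2-H3 forms. The ring bond C7-C8 breaks and C7-N9 forms. The reacting atoms form a ring of six atoms at the transition state. The group that varies sits directly on C8, an atom that gives up a ring bond and ends as a carbonyl carbon.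

From the structures alone, the forecaster reasoned that C8 would become short of electrons while the carbonyl builds up. It reasoned that a second oxygen on C8 could feed a lone pair into the growing carbonyl. The forecaster thought that the iminomethyl group would pull on electrons and should give C8 no such relief. The forecaster expected the hydroxy member to have the lower barrier, and it expected the gap to stay limited.

A word on conventions: barriers are counted from the complex of the two partners; unless something else is named they are given in electronic energy, in the gas phase, at ωB97M-V/def2-TZVP//B3LYP-D3(BJ)/def2-SVP. On which member comes out below, the blind forecast that the hydroxy member would have the lower barrier holds: the barrier in electronic energy above the complex of the two partners at ωB97M-V/def2-TZVP//B3LYP-D3(BJ)/def2-SVP in the gas phase for the iminomethyl (trans) member, 77.8 kcal/mol, is higher than that for the hydroxy member, 64.7 kcal/mol. As for the size of the difference, the blind forecast of 3.0 kcal/mol for the gap by which the hydroxy member would lie below the other, both barriers taken in electronic energy above the complex of the two partners at ωB97M-V/def2-TZVP//B3LYP-D3(BJ)/def2-SVP in the gas phase, came out 10.1 kcal/mol too small. From one member to the other, the barrier in electronic energy above the complex of the two partners at ωB97M-V/def2-TZVP//B3LYP-D3(BJ)/def2-SVP in the gas phase of the iminomethyl (trans) member lies 13.1 kcal/mol above that of the hydroxy member.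

Now look at each transition state, and note that by bond order is meant the Wiberg bond order in the IAO basis, by charge the IAO charge, at B3LYP-D3(BJ)/def2-SVP. The changed group stands on C8. The bond to ask about next is C7-C8, set against the new bond at C7. In the optimised saddle point, at the transition state of the iminomethyl (trans) member, C7-N9 is less advanced than C7-C8, and C7-C8 is further along than C7-N9 at the transition state of the hydroxy member. For the hydrogen on its way from O3 to N2, O3-H3 and N2-H3 are about equally far along at the transition state of the iminomethyl (trans) member, and O3-H3 and N2-H3 are about equally far along at the transition state of the hydroxy member.

The charges on the carbon skeleton come next. At the substituted carbon, the charge on C8 at the transition state of the hydroxy member, 0.49 e, is more positive than that at the transition state of the iminomethyl (trans) member, 0.31 e. At its former ring neighbour, the charge on C7 at the transition state of the hydroxy member, -0.33 e, is more negative than that at the transition state of the iminomethyl (trans) member, -0.24 e. On the oxygen, the charge on O3 at the transition state of the iminomethyl (trans) member, -0.44 e, is more positive than that at the transition state of the hydroxy member, -0.47 e. Elsewhere in the reacting ring, the two members are about the same in the charge on H3, the charge on N9, the charge on N2 and the synchronicity, all at the transition state.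

Where does the step end? The calculation finds that the reaction energy in electronic energy between the minima at the two ends of the path at ωB97M-V/def2-TZVP//B3LYP-D3(BJ)/def2-SVP in the gas phase for the hydroxy member, 20.5 kcal/mol, is lower than that for the iminomethyl (trans) member, 42.1 kcal/mol. As for the place of each saddle point on its path, the transition state of the iminomethyl (trans) member is late, while the transition state of the hydroxy member is central.

How far have the four bonds come on average at the two transition states, and which barrier goes with which share?

In this pair the lower barrier in electronic energy above the complex of the two partners at ωB97M-V/def2-TZVP//B3LYP-D3(BJ)/def2-SVP in the gas phase goes with the smaller mean share of their change in bond order that the four forming and breaking bonds have made at the transition state.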